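Bonds to make and break in `O=[C:9]([CH:8]=[N+:4]=[N-:2])[CH2:5]C1CCCC1>>[N:2]#[N:4].O=[C:9]=[CH:8][CH2:5]C1CCCC1`: C5-C8 forms, C5-C9 breaks, C8-N4 breaks. That is two bonds broken and one made, plus two bonds that change order, C9-C8 and N4-N2.

Now the left side, `O=[C:9]([CH:8]=[N+:4]=[N-:2])[CH2:5]C1CCCC1`, atom by atom. C9 is the carbonyl carbon: it carries the oxygen and has two carbon neighbours, C8 and C5. C8 carries one hydrogen and is doubly bonded to N4. N4 has the formal plus charge and N2 the formal minus charge, so this end of the molecule is a diazo group joined directly to the carbonyl carbon. C5 is a methylene carbon, and its other neighbour is a carbon of a ring of five carbons.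

Then the right side. `[N:2]#[N:4]` is dinitrogen: N4 and N2 leave as a neutral molecule with a triple bond between them. `O=[C:9]=[CH:8][CH2:5]C1CCCC1` is a ketene: the oxygen, C9 and C8 are joined by two double bonds in a row, C9 has just the oxygen and C8 as neighbours, and C8 carries its hydrogen and C5.

Set the two sides next to each other and the change in the skeleton is plain: the methylene carbon C5 moves across from C9 to C8 and takes the ring with it. C8 gives up N4 and takes C5 in exchange, so it still has two heavy neighbours besides its hydrogen's place in the chain count of the drawing. C9 gives up C5, and C9-C8 rises to a double bond. N4 is freed from carbon, and N4-N2 rises to a triple bond. All five changes belong to the same step. How high is the barrier of that step?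

Each number in a solvent rests on single points at the gas-phase geometries, in electronic energy at B3LYP-D3(BJ)/def2-SVP, and is set against the gas phase; the barrier is counted from the minimum at the reactant end of the path; up to 0.5 kcal/mol counts as about the same. For this step the calculation finds a barrier of 43.6 kcal/mol in the gas phase. Acetonitrile lowers the barrier by 0.9 kcal/mol in the conductor-like model and lowers it by 0.2 kcal/mol in SMD: the second counts as about the same as in the gas phase. Toluene lowers the barrier by 0.6 kcal/mol in the conductor-like model and raises it by 0.5 kcal/mol in SMD: the second counts as about the same as in the gas phase. The ring of five carbons stays intact as drawn from left to right. In the conductor-like model the barrier comes out about the same in acetonitrile and in toluene: 0.3 kcal/mol apart. By charge is meant the IAO charge. The labelled atoms are the methylene carbon C5, the carbonyl carbon C9, the diazo carbon C8 and the nitrogens N4 and N2, and at them C5-C8 forms, C5-C9 and C8-N4 break, C9-C8 rises to a double bond and N4-N2 rises to a triple bond. Signs aside, the labelled atoms bear 0.36 e less charge at the transition state than at the reactant end of the path. Take 100 steps computed alike whose labelled atoms bear over 0.10 e less charge, signs aside, at the transition state: acetonitrile in the conductor-like model lowers the barrier in 31 of them, leaves it about the same in 36 and raises it in 33; this step is among the 31 with the lower barrier; in SMD acetonitrile leaves this step's barrier about the same. On the same geometries the more reliable ωB97M-V/def2-TZVP gives this step a gas-phase barrier of 33.4 kcal/mol.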